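Read as drawn, `O=[C:9]1[CH2:6]/[C:3](=C/Cc2ccccc2)[O:5]1>>O=[C:9]=[CH2:6].C(Cc1ccccc1)=[C:3]=[O:5]` has a carbonyl group at C9, a methylene group at C6 and a ring oxygen, O5, between C9 and C3, while C3 bears an exocyclic double bond to a carbon that carries one hydrogen and a benzyl group.

As drawn, from left to right, this step is a [2+2] cycloreversion of a 4-alkylidene beta-lactone to two ketenes.

The four ring atoms are C9, C6, C3 and O5, and each ring bond is drawn as a single bond. The carbonyl oxygen on C9 lies outside the ring, and its bond to C9 is drawn double on both sides of the arrow. C6 links C9 to C3 and bears two hydrogens. O5 links C3 to C9, which places the ester linkage of the lactone inside the ring, with its oxygen attached to the alkene carbon C3. The benzyl group stands one carbon away from C3: its methylene joins the phenyl ring to the alkylidene carbon, and none of these atoms is labelled.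

Two ring bonds break: C6-C3 breaks, and C9-O5 breaks. These two bonds share no atom. Of the other two ring bonds, C6-C9 rises to a double bond, and O5-C3 rises to a double bond. The ring is gone from the products, and each product holds one of these new double bonds. In the ketene `[CH2:6]=[C:9]=O`, C9 bears double bonds to C6 and to its carbonyl oxygen, and C6 bears two hydrogens. In the ketene `[O:5]=[C:3]=CCc1ccccc1`, C3 bears double bonds to O5 and to the alkylidene carbon, which carries its hydrogen and the benzyl group, and O5 is bonded to C3 alone. The drawing fixes which bonds change; the sequence of these changes is left open by it.

Both barriers count from the reactant at its lowest located minimum, at B3LYP-D3(BJ)/def2-SVP in the gas phase, with geometries and harmonic frequencies of that level; in this class one molecule passes through the saddle point. The energy that vibrations keep at absolute zero, the zero-point energy, differs between starting point and saddle point: that difference is added. This reaction's barrier: 48.3 kcal/mol in electronic energy, 45.6 kcal/mol with zero-point energy; the correction is -2.7 kcal/mol. 55 reactions counted for the class: a median correction of -2.8 kcal/mol, four in five between -3.1 kcal/mol and -2.6 kcal/mol. Taking 2.8 kcal/mol off the electronic barrier of each of these reactions gave the one with zero-point energy to within 0.3 kcal/mol in at least four cases in five: the margin to keep. Here: 48.3 kcal/mol less 2.8 kcal/mol leaves 45.5 kcal/mol, against 45.6 kcal/mol computed: 0.1 kcal/mol apart, inside the margin.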